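A: Start with the reactant, `[H]/[C-:4]=[N+:7](O)/[C:3](N)=C/C`. C4 carries one hydrogen and a formal negative charge, and a double bond joins it to N7, which carries a formal positive charge. N7 also holds a hydroxy group, and its third neighbour is C3.

B: And C3 itself?

A: C3 bears an amino group and a double bond to a carbon that holds a methyl group. So the amino group and that double bond both sit right next to N7.

B: What is drawn on the other side?

A: The product is `C/C=[C:3](N)/[CH:4]=[N:7]/O`. The formal charges are gone. C3 now stands on C4, and N7 holds only C4 and the hydroxy group. C4 still has its hydrogen, the double bond between C4 and N7 is drawn on both sides, and C3 keeps the amino group and its double bond to the carbon with the methyl group.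

B: Which bonds change, then?

A: C3-C4 forms and C3-N7 breaks, in the same step. C3 moves from N7 to its neighbour C4. Neither the amino group nor the hydroxy group changes its bonds in the drawing.

B: Let us follow it along the path. What are the conventions for the numbers?

A: For what comes next, unless something else is named, an energy here is an electronic energy at B3LYP-D3(BJ)/def2-SVP in the gas phase, and a barrier is counted from the minimum at the reactant end of the path. Also, bond orders are Wiberg bond orders in the IAO basis.

B: Where do C3, C4 and N7 stand at the opening of the stretch in which the bonds change?

A: 2% into the stretch of the path in which the bonds change, the electronic energy at B3LYP-D3(BJ)/def2-SVP in the gas phase stands at 24.7 kcal/mol above the minimum at the reactant end of the path; C3-C4 is 2.23 Å long (bond order 0.04), C3-N7 is 1.50 Å long (0.89).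

B: How high is the barrier?

A: The calculation gives a barrier in electronic energy above the minimum at the reactant end of the path at B3LYP-D3(BJ)/def2-SVP in the gas phase that comes to 41.8 kcal/mol. Beside it stands a barrier in electronic energy above the minimum at the reactant end of the path at ωB97M-V/def2-TZVP//B3LYP-D3(BJ)/def2-SVP in the gas phase that comes to 41.2 kcal/mol.

B: Where on the path does the transition state lie?

A: The transition state lies at 33% of the stretch of the path in which the bonds change, and judged by how far the bond changes have come, the transition state is early. The path runs in one stage.

B: Take C3-C4 and C3-N7 once more. What are their lengths and bond orders beyond the transition state?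

A: 74% into the stretch of the path in which the bonds change, the electronic energy at B3LYP-D3(BJ)/def2-SVP in the gas phase stands at 12.8 kcal/mol above the minimum at the reactant end of the path; C3-C4 is 1.52 Å long (bond order 0.94), C3-N7 is 2.02 Å long (0.11). At 74% of that stretch the path is not yet at its end: the energy there lies 57.6 kcal/mol above the minimum at the product end of the path. The step has a reaction energy of -44.8 kcal/mol in electronic energy between the minima at the two ends of the path at B3LYP-D3(BJ)/def2-SVP in the gas phase.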